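`COC(=O)c1ccc([CH2:6][C:5]Cl)cc1`

Which of the two bonds H6-C5 and H6-C6 has to be made, and which has to be broken? Look at the step as drawn: `COC(=O)c1ccc([CH2:6][C:5]Cl)cc1>>COC(=O)c1ccc(/[CH:6]=[CH:5]/Cl)cc1`. As drawn, from left to right, this step is a 1,2-shift of hydrogen in a singlet carbene. You make H6-C5 and you break H6-C6.

Start on the left, with `COC(=O)c1ccc([CH2:6][C:5]Cl)cc1`. What do you have there? A benzene ring with a methyl ester group on one carbon and, para to it, a two-carbon side chain. C6 is the methylene carbon of that chain, and it is bonded to the ring. It carries H6 and one further hydrogen. And the end of the chain? C5 is the carbene carbon, which carries the chlorine and has no hydrogen on it.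

Now turn to the right, to `COC(=O)c1ccc(/C=C/Cl)cc1`. What has the side chain become? It is a chloroalkene, with the ring and the chlorine drawn trans to each other.

Which bond is new on this side? H6-C5 forms, and C5 now bears a hydrogen. Which bond is gone? H6-C6 breaks, and C6 is left with one hydrogen. And what do you see between the two carbons? C6-C5 rises to a double bond.

Energies, geometries and harmonic frequencies alike come from B3LYP-D3(BJ)/def2-SVP, gas phase; in this class one molecule becomes another; both reaction energies are taken between the reactant and the product, each at its lowest located minimum, the reactant side's energy being taken off the product side's. This step has an electronic reaction energy of -64.3 kcal/mol; with zero-point energy it stands at -62.7 kcal/mol: a correction of +1.6 kcal/mol. The correction is a change in zero-point energy, the energy that every vibration keeps even at absolute zero: no molecule is gained or lost here, so the correction reflects stiffer or softer vibrations, not more or fewer of them. Over 14,077 computed steps of every class in which one molecule becomes another (up to 26 non-hydrogen atoms), the corrections centre on a median of 0.0 kcal/mol, with four in five between -0.9 kcal/mol and +1.8 kcal/mol; for a step whose class is not counted, that gives: the electronic reaction energy as it stands, margin 1.8 kcal/mol. In this class by itself 117 steps are counted: a median correction of +1.6 kcal/mol, with four in five from +0.8 kcal/mol to +2.0 kcal/mol; this step lies inside that range. Knowing the class sharpens the estimate: add 1.6 kcal/mol to the electronic reaction energy of a further step to reach the one with zero-point energy, margin 0.8 kcal/mol (how far that range reaches from its median); both margins are on the correction between the two kinds of energy, neither on the level's own error. Worked on this step, the rule by the count of molecules keeps -64.3 kcal/mol; computed: -62.7 kcal/mol; 1.6 kcal/mol apart, inside the count's margin of 1.8 kcal/mol. The class's rule on this step: -64.3 kcal/mol plus 1.6 kcal/mol gives -62.7 kcal/mol, which is the computed value to the tenth; on this step the class's rule is the closer of the two.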